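The forecaster could see the structures of the step and the bonds that change, along with the level and the medium; it could see no energy, no length and no bond order from the calculation. The step as drawn is `C1C[C:3](=[CH2:5])[C:8]1=[CH2:1].COC(OC)[CH:4]=[O:2]>>COC(OC)[C@H:4]1[CH2:1][C:8]2=[C:3](CC2)[CH2:5][O:2]1`. As drawn, from left to right, this step is a hetero-Diels-Alder reaction of a diene with a heterodienophile. Partner A is `[CH2:1]=[C:8]1CC[C:3]1=[CH2:5]`, which bears C1, C3, C5 and C8, and partner B is `COC([CH:4]=[O:2])OC`, which bears O2 and C4.

On the drawing, partner A carries two exocyclic methylene ends, C1 on C8 and C5 on C3, and C8 and C3 are neighbours in a four-membered ring. Partner B carries a carbonyl group, with C4 double-bonded to O2, and a dimethoxymethyl group stands on C4. Two bonds form, C1-C4 and C5-O2, and a six-membered ring closes through C4, C1, C8, C3, C5 and O2. In the product C8-C3 rises to a double bond, while C1-C8, C3-C5 and C4-O2 each drop to a single bond. The four-membered ring stays in place, now fused to the new ring along C8-C3.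

The forecaster reasoned that the four-membered ring would keep the two methylene ends in the reactive arrangement at no conformational price. It reasoned that the dimethoxymethyl group would make C4 somewhat more electrophilic than in a plain alkyl aldehyde. The forecaster expected C4 to be the electrophilic end and C1 to be the nucleophilic end. The forecaster concluded that C1-C4 should be the shorter of the two forming bonds at the transition state and that C5-O2 should be the longer. The forecaster judged that bond formation would have gone further on the carbon side than on the oxygen side, and that on balance the transition state would be central. The forecaster reasoned that an uncatalysed aldehyde carbonyl would be a poor dienophile and that bringing two molecules together would carry an entropic cost. It expected the locked diene and the mild activation from the dimethoxymethyl group to offset this.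

The transition state belongs to the endo path, and its reacting atoms form a ring of six atoms. The calculation locates this saddle point with a single imaginary frequency of 551i cm-1, and the path has a single stage. Turning to the new carbon-carbon bond, the optimised structure has C1-C4 measuring 1.97 Å at the transition state, and the forecast of 2.05 Å for C1-C4 is 0.08 Å longer than the calculated value and counts as a hit. At the other end of the ring, the same structure shows C5-O2 measuring 2.10 Å. The forecast of 2.35 Å for C5-O2 is 0.25 Å longer than the calculated value. Once the ring has closed, the path reaches C1-C4 measuring 1.55 Å at the product end of the path and C5-O2 measuring 1.43 Å.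

How far have the bonds come at the saddle point? Bond orders are Wiberg bond orders in the IAO basis and charges are IAO charges, at B3LYP-D3(BJ)/def2-SVP. The two new bonds appear as C1-C4 with a bond order of 0.52 at the transition state and C5-O2 with a bond order of 0.33. The framework of partner A has C8-C3 with a bond order of 1.35, C1-C8 with a bond order of 1.36 and C3-C5 with a bond order of 1.49. The carbonyl group of partner B has C4-O2 with a bond order of 1.42. C1-C4 stands at 52% of its change in bond order, and C5-O2 stands at 34% of its change in bond order. The two forming bonds have made 43% of their change in bond order on average. The blind forecast that the transition state would be central holds: the transition state is central.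

Charge crosses between the partners at this point: partner A has given up 0.25 e of charge at the transition state, and partner B has taken up 0.25 e of charge at the transition state. On the frontier orbitals of the separate partners, the gap from the HOMO of partner B to the LUMO of partner A at B3LYP-D3(BJ)/def2-SVP, 5.9 eV, is larger than the gap from the HOMO of partner A to the LUMO of partner B at B3LYP-D3(BJ)/def2-SVP, 5.1 eV.

What remains is the height of the climb. Energies are given in free energy (low modes after Grimme, 1 atm) at ωB97M-V/def2-TZVP//B3LYP-D3(BJ)/def2-SVP in the gas phase and a barrier is counted from the separated molecules, unless something else is named. Split by partner, the 24.6 kcal/mol of electronic energy to distort partner A, the 17.7 kcal/mol of electronic energy to distort partner B and the electronic interaction energy of -26.1 kcal/mol between them add up to the barrier of 16.2 kcal/mol in electronic energy above the separated molecules at B3LYP-D3(BJ)/def2-SVP in the gas phase. Keeping the structures of the saddle point and of the minima on both sides as B3LYP-D3(BJ)/def2-SVP gave them, the barrier in free energy (low modes after Grimme, 1 atm) above the separated molecules in the gas phase is 32.4 kcal/mol at B3LYP-D3(BJ)/def2-SVP, 31.7 kcal/mol at B3LYP-D3(BJ)/6-31G(d), 34.2 kcal/mol at M06-2X/6-31G(d), 35.4 kcal/mol at ωB97X-D/def2-SVP and 37.8 kcal/mol at ωB97M-V/def2-TZVP. The blind forecast of 30.0 kcal/mol for the barrier in free energy (low modes after Grimme, 1 atm) above the separated molecules at ωB97M-V/def2-TZVP//B3LYP-D3(BJ)/def2-SVP in the gas phase lies 7.8 kcal/mol under the calculated value.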